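Student: Which atoms change their bonds when this amine borane meets this fluorinated aldehyde?

Tutor: Take the two molecules as drawn, beginning with the groups on the atoms that react. In `[BH3-:1][NH3+:4]` boron B1 carries three hydrogens, one of them named H1, and a single bond to nitrogen N4. N4 also carries three hydrogens, one of them named H4. B1 bears a formal negative charge and N4 a formal positive one. In `Fc1cc(F)cc([CH:2]=[O:9])c1` carbon C2 holds a double bond to oxygen O9, one hydrogen and the ring. That ring has six carbons and two fluorines, each meta to the aldehyde group. The whole step, with its labels, is `[BH3-:1][NH3+:4].Fc1cc(F)cc([CH:2]=[O:9])c1>>[BH2:1][NH2:4].Fc1cc(F)cc([CH2:2][OH:9])c1`. The step drawn here, read from left to right, is a transfer of two hydrogens from an amine borane to a carbonyl group.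

Now follow the named hydrogens from one side of the arrow to the other. H1 stands on boron on the left and on carbon on the right: B1-H1 breaks and H1-C2 forms. H4 stands on nitrogen on the left and on oxygen on the right: H4-N4 breaks and H4-O9 forms. So two bonds break and two form. B1 and N4 are bonded to each other, so the two hydrogens that leave stand on neighbouring atoms. C2 and O9 are bonded to each other as well, so the two that arrive also end up on neighbouring atoms. C2-O9 drops to a single bond. New in the fluorinated product is an alcohol group at O9, and C2 now bears two hydrogens. In the other product, B1 and N4 each bear two hydrogens, and both are drawn neutral.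

Gas phase, electronic energies, barriers from the complex of the two partners; the geometries come from B3LYP-D3(BJ)/def2-SVP. The two molecules first bind to a complex that lies 12.3 kcal/mol below them at B3LYP-D3(BJ)/def2-SVP; from the separated molecules the saddle point stands at 0.1 kcal/mol: the barriers here count from the complex, where the climb starts. Keep basis-set superposition in mind: with a double-zeta basis, partners that sit close use each other's basis functions, so the complex and the saddle point both come out a few kcal/mol too low relative to the separated molecules. This step's barrier is 12.4 kcal/mol at B3LYP-D3(BJ)/def2-SVP and 13.3 kcal/mol at B3LYP-D3(BJ)/def2-TZVP: it moves by +0.9 kcal/mol. In its class, 155 steps computed alike, the same change comes to +1.4 kcal/mol in the median and to between +0.7 kcal/mol and +1.9 kcal/mol in eight of ten: this step lies inside that span. The barrier at B3LYP-D3(BJ)/def2-SVP with the class's median added came within 0.7 kcal/mol of the barrier at B3LYP-D3(BJ)/def2-TZVP in eight of ten or more of these steps: allow for as much on a next step of the class. On this step itself 12.4 kcal/mol with the median added gives 13.8 kcal/mol, 0.5 kcal/mol from the 13.3 kcal/mol at B3LYP-D3(BJ)/def2-TZVP: within that allowance; taken as it is, the barrier at B3LYP-D3(BJ)/def2-SVP misses that at B3LYP-D3(BJ)/def2-TZVP by 0.9 kcal/mol; this step is itself among the 155 steps counted.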